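Let us start with what the drawing shows. The diene `[CH2:2]=[CH:7][C:8](=[CH2:6])F` is a chain of four carbons, C2, C7, C8 and C6, with methylene groups at both ends. The fluorine sits on C8, an inner carbon, next to the C6 end; C7 carries only a hydrogen. The other partner, `CO[C:3]1=[CH:9]CCC1=O`, is a five-membered ring holding a ketone and one double bond, C9-C3. C3 bears the methoxy group and is also the ring neighbour of the carbonyl carbon; C9 carries a hydrogen and a ring methylene.

Now we connect the ends. C2-C9 forms and C6-C3 forms. Within the diene, C2-C7 drops to a single bond, C8-C6 drops to a single bond, and C7-C8 rises to a double bond. In the enone, C9-C3 drops to a single bond. What we get is `CO[C@@:3]12[CH2:6][C:8](F)=[CH:7][CH2:2][C@@H:9]1CCC2=O`: a new six-membered ring fused to the old five-membered one, with the methoxy group at the ring junction on C3, the hydrogen at the other junction on C9, and the fluorine on the new double bond.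

At the saddle point the reacting atoms form a ring of six atoms, and the arrangement is endo. Before we write any energy on the board, the convention: the level is B3LYP-D3(BJ)/def2-SVP in the gas phase and the energies are given in electronic energy, unless something else is named; a barrier is counted from the separated molecules. That is also the level at which the saddle point and the minima on both sides were optimised; every other level is a single point on those structures.

So here are the questions we leave open for a moment. How high is the climb from the two separated partners to this saddle point? And by how much does that number differ when we take another level to the same structures?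

We take the shifts before the barriers, and we go through the levels one after another. We begin with the level that keeps the basis set: going from B3LYP-D3(BJ)/def2-SVP to PBE0-D3(BJ)/def2-SVP//B3LYP-D3(BJ)/def2-SVP, in electronic energy in the gas phase, lowers the barrier, counted from the separated molecules, by 1.4 kcal/mol. Next in line, going from B3LYP-D3(BJ)/def2-SVP to M06-2X/def2-TZVP//B3LYP-D3(BJ)/def2-SVP, in electronic energy in the gas phase, raises the barrier, counted from the separated molecules, by 8.1 kcal/mol. For the remaining level, going from B3LYP-D3(BJ)/def2-SVP to ωB97X-D/6-311+G(d,p)//B3LYP-D3(BJ)/def2-SVP, in electronic energy in the gas phase, raises the barrier, counted from the separated molecules, by 7.1 kcal/mol.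

Now the barriers themselves, in the same order. The geometry's own level yields a barrier of 11.7 kcal/mol in electronic energy above the separated molecules at B3LYP-D3(BJ)/def2-SVP in the gas phase. The single point that comes next has a barrier of 10.3 kcal/mol in electronic energy above the separated molecules at PBE0-D3(BJ)/def2-SVP//B3LYP-D3(BJ)/def2-SVP in the gas phase. Then we write down a barrier of 19.8 kcal/mol in electronic energy above the separated molecules at M06-2X/def2-TZVP//B3LYP-D3(BJ)/def2-SVP in the gas phase. The entry that closes the column is a barrier of 18.8 kcal/mol in electronic energy above the separated molecules at ωB97X-D/6-311+G(d,p)//B3LYP-D3(BJ)/def2-SVP in the gas phase.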